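Methyl groups and a chain ending in a cyano group sit on or next to the reacting atoms of this reaction: `C[C:5]#[N+:8][S-:6].C[C:4](C)=[CH:3]CC#N>>C[C:5]1=[N:8][S:6][C:4](C)(C)[C@@H:3]1CC#N`.

The step drawn here, read from left to right, is a 1,3-dipolar cycloaddition of a nitrile sulfide to an alkene.

What does the nitrile sulfide bring? It is a chain of C5, N8 and S6, with a triple bond between C5 and N8 and a single bond between N8 and S6. N8 carries a formal positive charge and S6 a formal negative charge. One methyl group stands on C5, and S6 is terminal, with no substituent.

What does the alkene bring? Its double bond joins C3 and C4. C4 carries two methyl groups. C3 carries one hydrogen and a methylene group, and that methylene group carries the cyano group. No bond of the cyano group changes.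

Which bonds change? Two bonds form, each between the two molecules. C5-C3 forms between the methyl-bearing carbon of the nitrile sulfide and the hydrogen-bearing carbon of the alkene. S6-C4 forms between the sulfur and the alkene carbon with the two methyl groups. C5-N8 drops from a triple to a double bond. C3-C4 drops to a single bond.

What is new in the product? It carries no formal charges, and it holds a new five-membered ring of three carbons, one nitrogen and one sulfur. In that ring, C4 bears S6 and its two methyl groups. C3 bears its hydrogen and the cyano-ended chain, and it is drawn as a stereocentre of one configuration. C5 bears its methyl group and a double bond to N8.

B3LYP-D3(BJ)/def2-SVP, gas phase, for energies, geometries and harmonic frequencies alike; in this class two molecules meet at the saddle point, and both barriers count from the separated molecules.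

The energy that vibrations keep at absolute zero, the zero-point energy, differs between starting point and saddle point: that difference is added.

A correction of +0.9 kcal/mol leads from 5.7 kcal/mol in electronic energy to 6.6 kcal/mol with zero-point energy.

Four in five of 491 counted reactions of the class show a correction from +0.7 kcal/mol to +1.3 kcal/mol, median +1.0 kcal/mol.

Adding 1.0 kcal/mol to the electronic barrier of each of these reactions gave the one with zero-point energy to within 0.3 kcal/mol in at least four cases in five: the margin to keep.

Here: 6.7 kcal/mol by the sum, 6.6 kcal/mol by the calculation: 0.1 kcal/mol apart, inside the margin.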